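`C[C:7](O)=[O:6].C=[C:9]=[CH:2]C`

The single change is one group on C2 of the allene: a hydrogen atom in `C=C=CC`, a methyl group in `C=C=C(C)C`. The other reactant is acetic acid, `CC(=O)O`, in both members. The hydrogen member reads `C[C:7](O)=[O:6].C=[C:9]=[CH:2]C>>C=[C:9]1[C@@:7](C)(O)[O:6][C@H:2]1C`, and the methyl member reads `C[C:7](O)=[O:6].C=[C:9]=[C:2](C)C>>C=[C:9]1[C@:7](C)(O)[O:6][C:2]1(C)C`.

The drawn structures show what has to change. C7-C9 forms between the carbonyl carbon and the middle carbon of the allene. O6-C2 forms between the carbonyl oxygen and the substituted allene carbon. C2-C9 drops to a single bond, and C7-O6 drops to a single bond as well. The product is an oxetane that carries a methylene group on C9, and the reacting atoms form a ring of four atoms at the transition state. The varied group therefore sits directly on an atom that receives a new bond, C2, and next to C9.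

Three questions are open. How high is each barrier? How far has each new bond come at each saddle point? What charge sits on C2 and on O6 there?

On the convention for the energies: unless something else is named, an energy here is an electronic energy at B3LYP-D3/TZVP in the gas phase, and a barrier is counted from the separate reactants, each as the data set optimised it on its own. The energies are the RGD1 data set's own, at B3LYP-D3/TZVP; the set assigned each saddle point to its reaction with a trained classifier and reports no path followed from any of them at a DFT level; bond orders and charges are ours, at B3LYP-D3(BJ)/def2-SVP on the data set's geometries. For the barrier, going from the hydrogen member to the methyl member lowers the barrier in electronic energy at B3LYP-D3/TZVP in the gas phase (above the separate reactants, each as the data set optimised it on its own) by 4.1 kcal/mol, from 51.6 kcal/mol to 47.5 kcal/mol.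

The two saddle points are then set side by side; charges are IAO charges and bond orders are Wiberg bond orders in the IAO basis, at B3LYP-D3(BJ)/def2-SVP on the data set's geometries. The varied group stands on C2. The bond to ask about next is O6-C2, and with it the carbon atoms of the other new bond: the two members are about the same in the share of its change in bond order that O6-C2 has made, the charge on C9 and the charge on C7, all at the transition state. The comparison then turns to C7-C9, where the share of its change in bond order that C7-C9 has made at the transition state of the hydrogen member, 68%, is smaller than that at the transition state of the methyl member, 75%. Within each member the two new bonds can be compared: at the transition state of the hydrogen member, C7-C9 is further along than O6-C2, and C7-C9 is further along than O6-C2 at the transition state of the methyl member.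

The charge on the substituted carbon is the next quantity, and the charge on C2 at the transition state of the hydrogen member, 0.11 e, is more negative than that at the transition state of the methyl member, 0.28 e. Its bonding partner carries a charge of -0.65 e on O6 at the transition state of the hydrogen member; in the other case the oxygen shows a charge of -0.67 e on O6 at the transition state of the methyl member. As to the position of the saddle point between the two sides, the transition state is central in both members. For the energy of the product side, the reaction energy in electronic energy at B3LYP-D3/TZVP in the gas phase (between the molecules of the two sides, each as the data set optimised it on its own) for the hydrogen member, -0.2 kcal/mol, is higher than that for the methyl member, -2.2 kcal/mol.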